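A: How high is the barrier in this step?

B: Start with the drawing, a copper hydride holding an alkene, which becomes an alkyl copper: `[CuH:3]<-1<-2(<-[P](C)(C)CC[P]1(C)C)<-[CH2:2]=[CH:1]2CN(c1ncccc1)OCc1ccc(OC)cc1>>[Cu:3]<-1(<-[P](CC[P]1(C)C)(C)C)[CH2:2][CH2:1]CN(c1ncccc1)OCc1ccc(OC)cc1`

A: What sits on the metal?

B: At the start Cu3 holds bis(dimethylphosphino)ethane. Both phosphorus atoms are bonded to Cu3, and the ligand's ethane bridge closes a ring with it. Cu3 also carries H3 and holds the alkene C1-C2 side-on.

A: And the alkene?

B: C2 is its end carbon. C1 carries a side chain with two aromatic rings, one with a ring nitrogen and one with a methoxy group.

A: Which atoms move?

B: By the drawing, C1-H3 forms while Cu3-H3 and Cu3-C1 break. What happens here is an insertion of an alkene into a copper-hydrogen bond that leaves copper on the end carbon. In the drawn end, Cu3-C2 remains, and C1 carries the former H3 and the side chain.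

A: Who chose the carbon that takes the copper?

B: The direction of addition was fixed by the drawing and not chosen by the calculation, and the direction that puts Cu3 on C1 is not told here.

A: Which spin state applies?

B: The complex was treated as a singlet throughout.

A: And the figures?

B: Both geometries and energies were produced by a neural network potential named OrbMol v2; the potential was trained to reproduce ωB97M-V/def2-TZVPD, and a small network, taught at that level on copper hydride insertions that leave copper on the inner carbon and on like steps at other metals, but on none that leave copper on the end carbon, corrected both geometries and energies.

A: What happens at the metal on the way up?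

B: At the start Cu3-H3 is 1.58 Å, at the saddle point 1.62 Å. Cu3-C1 goes from 2.14 Å at the start to 2.09 Å in the transition structure.

A: And the new bond?

B: At the saddle point C1-H3 reads 1.65 Å.

A: What about the alkene carbons?

B: At the start C1-C2 is 1.36 Å, at the saddle point 1.42 Å.

A: And the shape at the end?

B: Bond lengths at the end are left out, as too few were checked.

A: Back to my question, then.

B: Counting starts at the starting form, in gas-phase electronic energy. The answer is a climb of 11.4 kcal/mol to the saddle point. One initial conformer lies behind the barrier.

A: Where does the step finish?

B: The second minimum sits 14.1 kcal/mol below the first. The end then faces 25.5 kcal/mol for the reverse step.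

A: Do the energies include a correction for vibration?

B: Zero-point energy is not part of the electronic energies, while a hydrogen moves in this step.

A: Was any other site in the molecule tested?

B: No other reactive group of the molecule was tried.

A: And the rest of the cycle?

B: Only this one step of the cycle was computed.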